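In `Fc1ccc([C:3]#[N+:7][O-:5])cc1.COC[C:8]#[CH:6]>>COC[c:8]1[c:3](-c2ccc(F)cc2)[n:7][o:5][cH:6]1` two bonds have to be made, C3-C8 and O5-C6, and none has to be broken outright. C3 is the carbon of the carbon-nitrogen triple bond in `[O-:5][N+:7]#[C:3]c1ccc(F)cc1`, and O5 is the oxygen on N7. In that drawing N7 carries the positive charge and O5 the negative one, while the product carries no formal charges at all. C8 and C6 are the two carbons of the triple bond in `[CH:6]#[C:8]COC`. C3-N7 and C8-C6 are triple bonds on the left of the arrow and ring bonds in `COC[c:8]1[cH:6][o:5][n:7][c:3]1-c1ccc(F)cc1`. Walk round that product ring and you pass C3, N7, O5, C6 and C8, then arrive back at C3. That is a ring of five atoms.

Reading the labels as a bench chemist reads a scheme, the oxygen end of one molecule goes to the carbon that bears hydrogen, C6, and the carbon end goes to C8, the carbon that bears the group. Every member of this series does the same job. Each uses the same molecule `[O-:5][N+:7]#[C:3]c1ccc(F)cc1`, with its fluorophenyl group on C3, and each keeps a hydrogen on C6. At the transition state the reacting atoms form a ring of five atoms in all five members, and the same atoms take the new bonds.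

What changes is the group on C8, and it hangs directly on a carbon that is taking a new bond. I take the alkynes in this order: `C#CCOC` for the methoxymethyl member, `C#CC` for the methyl member, `C#CC1CC1` for the cyclopropyl member, `C#CBr` for the bromo member and `C#CCl` for the chloro member. Their products, past the methoxymethyl one drawn above, are `Cc1conc1-c1ccc(F)cc1`, `Fc1ccc(-c2nocc2C2CC2)cc1`, `Fc1ccc(-c2nocc2Br)cc1` and `Fc1ccc(-c2nocc2Cl)cc1`.

Sorted by the atom attached to C8, the members make two groups. In the methoxymethyl, methyl and cyclopropyl members that atom is carbon. In the bromo and chloro members it is a halogen. Inside the carbon group there are further differences to read off. The methoxymethyl member has an oxygen on the carbon attached to C8, and the methyl member has only hydrogens there. The cyclopropyl member attaches a ring of three carbons to C8.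

Anyone choosing among these alkynes has three plain questions. How high is the climb for each member? What does each member get back on reaching the product? And what does the top of the climb look like: how far have the new bonds come, and how evenly?

On the energies: here the level is ωB97M-V/def2-TZVP//B3LYP-D3(BJ)/def2-SVP in the gas phase, energies are told in electronic energy and a barrier is measured from the separated molecules, save where something else is named. Take the two carbon groups that differ by that oxygen to begin with: The barrier in electronic energy above the separated molecules at ωB97M-V/def2-TZVP//B3LYP-D3(BJ)/def2-SVP in the gas phase for the methoxymethyl member, 14.2 kcal/mol, is lower than that for the methyl member, 16.6 kcal/mol. Next, a carbon group and a halogen stand side by side: The barrier in electronic energy above the separated molecules at ωB97M-V/def2-TZVP//B3LYP-D3(BJ)/def2-SVP in the gas phase for the cyclopropyl member, 15.6 kcal/mol, and that for the bromo member, 15.0 kcal/mol, are about the same. The remaining alkyne comes in with a barrier of 16.0 kcal/mol in electronic energy above the separated molecules at ωB97M-V/def2-TZVP//B3LYP-D3(BJ)/def2-SVP in the gas phase for the chloro member. Across the five, the calculation has a range of 2.4 kcal/mol between the lowest and the highest value of the barrier in electronic energy above the separated molecules at ωB97M-V/def2-TZVP//B3LYP-D3(BJ)/def2-SVP in the gas phase in the series. Beside it stands a range of 3.3 kcal/mol between the lowest and the highest value of the barrier in electronic energy above the separated molecules at B3LYP-D3(BJ)/def2-SVP in the gas phase in the series.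

Does the reaction energy change from member to member along with the barrier? In rising order of the reaction energy in electronic energy between the separate, relaxed molecules of the two sides at ωB97M-V/def2-TZVP//B3LYP-D3(BJ)/def2-SVP in the gas phase: the bromo member, -86.3 kcal/mol, and the chloro member, -86.3 kcal/mol, and the methoxymethyl member, -85.5 kcal/mol, about the same; the cyclopropyl member, -82.6 kcal/mol; the methyl member, -81.4 kcal/mol. Keep that list in view.

Now to the top of the climb itself. By bond order is meant the Wiberg bond order in the IAO basis, at B3LYP-D3(BJ)/def2-SVP. How far have the new bonds come by that point? The transition state is early in all five members. Take one member from each group to put a figure on it. The two forming bonds have made 21% of their change in bond order on average at the transition state of the methyl member, and the two forming bonds have made 20% of their change in bond order on average at the transition state of the bromo member.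

What does that look like as distances between the atoms that are joining up? The optimised structures have lengths of 2.26 Å for C3-C8 and 2.24 Å for O5-C6 at the transition state of the methoxymethyl member and lengths of 2.24 Å for C3-C8 and 2.26 Å for O5-C6 at the transition state of the methyl member. Then come lengths of 2.25 Å for C3-C8 and 2.26 Å for O5-C6 at the transition state of the cyclopropyl member and lengths of 2.28 Å for C3-C8 and 2.25 Å for O5-C6 at the transition state of the bromo member. The list closes with lengths of 2.27 Å for C3-C8 and 2.25 Å for O5-C6 at the transition state of the chloro member.

The last question is one a chemist asks of any ring closure with two new bonds: is one end of the alkyne running out in front of the other? The calculation answers with a single figure per member, its synchronicity. The carbon group comes out with a synchronicity of 0.94 at the transition state of the methoxymethyl member and a synchronicity of 0.95 at the transition state of the methyl member, and beside these stands a synchronicity of 0.94 at the transition state of the cyclopropyl member. The halogen group has a synchronicity of 0.96 at the transition state of the bromo member and a synchronicity of 0.95 at the transition state of the chloro member. Bond by bond, the answer for one member of each group is plain: at the transition state of the methoxymethyl member, C3-C8 and O5-C6 are about equally far along, and at the transition state of the bromo member, C3-C8 and O5-C6 are about equally far along.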